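`O=[C:2]=[CH:4]F.CCO[CH:6]=[CH2:1]`

Fluorine and a hydrogen sit on C4 of the ketene, right next to its central carbon C2, while an ethoxy group and a hydrogen sit on C6 of the alkene, whose other end, C1, is a methylene end: `O=[C:2]=[CH:4]F.CCO[CH:6]=[CH2:1]>>CCO[C@@H:6]1[C:2](=O)[C@@H:4](F)[CH2:1]1`. As drawn, from left to right, this step is a [2+2] cycloaddition of a ketene with an alkene to a cyclobutanone. The ketene `O=[C:2]=[CH:4]F` is an oxygen double-bonded to C2, with C2 double-bonded in turn to C4. C2 carries no hydrogen and no group beyond that oxygen. The alkene `[CH2:1]=[CH:6]OCC` is ethyl vinyl ether: the oxygen of the ethoxy group is attached directly to C6, and C6 is double-bonded to C1, which carries two hydrogens. Each molecule brings one carbon-carbon double bond to the step. Two bonds form. The new bond C4-C1 joins the fluorine-bearing carbon of the ketene to the methylene end of the alkene. The new bond C2-C6 joins the central carbon of the ketene to the ethoxy-bearing carbon of the alkene. C4-C2 drops to a single bond, and C6-C1 drops to a single bond. The double bond from C2 to oxygen is drawn on both sides of the arrow, and no atom leaves. The product `CCO[C@H:6]1[CH2:1][C@H:4](F)[C:2]1=O` is a four-membered carbon ring with a ketone at C2. The fluorine on C4 and the ethoxy group on C6 stand on the two ring carbons bonded to that carbonyl carbon or newly joined to it, and C1, with its two hydrogens, links C4 to C6. C4 and C6 are now stereocentres, each drawn with a defined configuration. The geometries come from B3LYP-D3(BJ)/def2-SVP; the barriers, electronic energies in the gas phase, count from the separated molecules. -5.3 kcal/mol: by so much this step's barrier moves from B3LYP/def2-SVP, 16.1 kcal/mol, to B3LYP-D3(BJ)/def2-SVP, 10.8 kcal/mol. The class's own record, 86 steps computed alike: a median move of -6.1 kcal/mol, eight of ten from -7.0 kcal/mol to -5.3 kcal/mol: this step lies at the upper edge of that span. A next step of this class computed alike: its barrier at B3LYP/def2-SVP plus the class's median, give or take 0.9 kcal/mol, is what to expect at B3LYP-D3(BJ)/def2-SVP: it held in eight of ten or more of these steps. On this step itself 16.1 kcal/mol with the median added gives 10.0 kcal/mol, 0.8 kcal/mol from the 10.8 kcal/mol at B3LYP-D3(BJ)/def2-SVP: within that allowance.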